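`[Cl:9][C:4][Cl:2].CC[C:3]#[CH:7]`

Two bonds have to be made, C4-C7 and C4-C3, and none has to be broken. C4 of the carbene `[Cl:9][C:4][Cl:2]` carries two chlorine atoms, Cl9 and Cl2, and it joins both ends of the triple bond C7-C3 of the alkyne `[CH:7]#[C:3]CC`. C3 bears the ethyl group and C7 bears the terminal hydrogen. The triple bond C7-C3 is drawn as a double bond in the product. The product `CCC1=CC1(Cl)Cl` holds a three-membered ring. As drawn, from left to right, this step is an addition of a singlet carbene to an alkyne (a cyclopropene forms). How high is the barrier of this step? The question has several correct answers for one and the same saddle point. Which kind of energy is quoted, and from which starting point is the climb counted?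

One convention comes ahead of every number: what follows is electronic energy at ωB97M-V/def2-TZVP on geometries from B3LYP-D3(BJ)/def2-SVP in the gas phase wherever nothing else is named, with each barrier counted from the separated molecules. For the passage from the two molecules to the saddle point, the calculation gives a barrier of 3.2 kcal/mol in electronic energy above the separated molecules at ωB97M-V/def2-TZVP//B3LYP-D3(BJ)/def2-SVP in the gas phase. The next term is vibrational. Zero-point energy is the vibrational energy that a molecule keeps even in its lowest quantum state. Its inclusion leads to a barrier of 3.9 kcal/mol in electronic energy with zero-point energy above the separated molecules at ωB97M-V/def2-TZVP//B3LYP-D3(BJ)/def2-SVP in the gas phase. Going from electronic energy to electronic energy with zero-point energy at B3LYP-D3(BJ)/def2-SVP in the gas phase moves the barrier, counted from the separated molecules, by 0.7 kcal/mol, which counts as about the same. Enthalpy comes next, with a barrier of 3.7 kcal/mol in enthalpy above the separated molecules at ωB97M-V/def2-TZVP//B3LYP-D3(BJ)/def2-SVP in the gas phase. Going from electronic energy to enthalpy at B3LYP-D3(BJ)/def2-SVP in the gas phase moves the barrier, counted from the separated molecules, by 0.5 kcal/mol, which counts as about the same. What does free energy do to the same saddle point? With the harmonic treatment the step shows a barrier of 14.7 kcal/mol in free energy (harmonic, 1 atm) above the separated molecules at ωB97M-V/def2-TZVP//B3LYP-D3(BJ)/def2-SVP in the gas phase. Going from electronic energy to free energy (harmonic, 1 atm) at B3LYP-D3(BJ)/def2-SVP in the gas phase raises the barrier, counted from the separated molecules, by 11.5 kcal/mol. How much does the treatment of low modes matter? The scheme after Grimme returns a barrier of 15.4 kcal/mol in free energy (low modes after Grimme, 1 atm) above the separated molecules at ωB97M-V/def2-TZVP//B3LYP-D3(BJ)/def2-SVP in the gas phase. Going from electronic energy to free energy (low modes after Grimme, 1 atm) at B3LYP-D3(BJ)/def2-SVP in the gas phase raises the barrier, counted from the separated molecules, by 12.2 kcal/mol. The standard state is a further choice. Moved to the other standard state, the harmonic treatment yields a barrier of 12.8 kcal/mol in free energy (harmonic, 1 M) above the separated molecules at ωB97M-V/def2-TZVP//B3LYP-D3(BJ)/def2-SVP in the gas phase. Going from electronic energy to free energy (harmonic, 1 M) at B3LYP-D3(BJ)/def2-SVP in the gas phase raises the barrier, counted from the separated molecules, by 9.6 kcal/mol. The treatment after Grimme, on the same state, yields a barrier of 13.5 kcal/mol in free energy (low modes after Grimme, 1 M) above the separated molecules at ωB97M-V/def2-TZVP//B3LYP-D3(BJ)/def2-SVP in the gas phase.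

Up to here every number has been counted from the separated molecules. The count has a second possible start on the path. From that second zero, the step has a barrier of 6.4 kcal/mol in electronic energy above the complex of the two partners at ωB97M-V/def2-TZVP//B3LYP-D3(BJ)/def2-SVP in the gas phase. The harmonic treatment on the same standard state as before comes out as a barrier of 8.3 kcal/mol in free energy (harmonic, 1 M) above the complex of the two partners at ωB97M-V/def2-TZVP//B3LYP-D3(BJ)/def2-SVP in the gas phase. How far apart do the two zeros lie? Counted from the complex of the two partners the barrier in electronic energy at B3LYP-D3(BJ)/def2-SVP in the gas phase is 5.1 kcal/mol higher than counted from the separated molecules. Keep basis-set superposition in mind: with a double-zeta basis, partners that sit close use each other's basis functions, so the complex and the saddle point both come out a few kcal/mol too low relative to the separated molecules.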